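The forecaster thought at once of a four-membered arrangement in which a methyl group changes hands between two oxygen atoms. What do the drawn structures themselves say? The reactants are `N[C:5](O)=[O:2]` and `C[O:9][CH3:6]`, and the product is the single molecule `C[O:9][C:5](N)(O)[O:2][CH3:6]`. O9-C5 forms and C6-O2 forms, while C6-O9 breaks. C5-O2 drops to a single bond. The four reacting atoms C5, O2, C6 and O9 make up a ring at the saddle point.

What did the forecaster make of the carbon that is attacked? The forecaster reasoned that the amino and hydroxyl groups on that carbon share their lone pairs with the carbonyl group in the reactant. It reasoned that the four-coordinate carbon of the product would have no such stabilisation. The addition should therefore cost energy, in the forecaster's view, and the saddle point was expected to look like the product.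

What did it think of the methyl transfer? The forecaster judged this to be the hardest part. It pictured a saturated carbon with five neighbours and two long partial bonds to oxygen. The forecaster argued that inside so small a ring the two oxygen atoms could not stand on opposite sides of that carbon. Loss of the carbonyl conjugation would add to the cost, the forecaster reasoned, and with no catalyst it expected a very high barrier.

Which lengths did it draw from this? The forecaster assumed that the methyl carbon would sit roughly between the two oxygen atoms, so that the new bond to the carbonyl oxygen would be long. The bond from the ether oxygen to the carbonyl carbon should be the more advanced one in a product-like saddle point, the forecaster thought, and it expected that bond to be somewhat shorter.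

What does the geometry of the saddle point look like? The calculation gives lengths of 1.56 Å for O9-C5 and 2.08 Å for C6-O2 and 1.99 Å for C6-O9 at the transition state. Between the two forming bonds, O9-C5 at the transition state, 1.56 Å, is shorter than C6-O2, 2.08 Å. Around the methyl carbon, C6-O9 at the transition state, 1.99 Å, is shorter than C6-O2, 2.08 Å.

How far has each bond changed there? In what comes next, by bond order is meant the Wiberg bond order in the IAO basis, by charge the IAO charge, at B3LYP-D3(BJ)/def2-SVP on the data set's geometries. The calculation gives an O9-C5 bond order of 0.68 at the transition state, a C6-O2 bond order of 0.42 and a C6-O9 bond order of 0.41. For the carbonyl bond it gives a C5-O2 bond order of 1.22. In shares of the whole change, O9-C5 has made 73% of its change in bond order, and C6-O2 has made 44% of its change in bond order. For the breaking bond, C6-O9 has made 59% of its change in bond order. Over the set, on average the three forming and breaking bonds stand at 59% of their change in bond order, and the calculation gives a synchronicity of 0.88 at the transition state.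

Where does the charge sit in the ring? The calculation puts a charge of 0.63 e on C5 at the transition state and a charge of -0.58 e on O2. On the other two ring atoms it puts a charge of -0.15 e on C6 and a charge of -0.35 e on O9.

How high is the saddle point? A word on the convention: energies are given in electronic energy at B3LYP-D3/TZVP in the gas phase, unless something else is named, and a barrier is counted from the separate reactants, each as the data set optimised it on its own. The RGD1 data set gives the energies, at B3LYP-D3/TZVP; ours, on the set's geometries, are the bond orders and charges, at B3LYP-D3(BJ)/def2-SVP; the set assigned the saddle point to this reaction with a trained classifier, and it reports no path followed from it at a DFT level. The calculation gives a barrier in electronic energy at B3LYP-D3/TZVP in the gas phase (above the separate reactants, each as the data set optimised it on its own) that comes to 72.2 kcal/mol. For the two sides it gives a 4.6 kcal/mol reaction energy in electronic energy at B3LYP-D3/TZVP in the gas phase (between the molecules of the two sides, each as the data set optimised it on its own). The way back has a reverse barrier of 67.6 kcal/mol in electronic energy at B3LYP-D3/TZVP in the gas phase (above the product as the data set optimised it on its own).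

What became of the forecast, item by item? On the barrier: the blind forecast of 52.0 kcal/mol for the barrier in electronic energy at B3LYP-D3/TZVP in the gas phase (above the separate reactants, each as the data set optimised it on its own) was 20.2 kcal/mol too low. On the character of the saddle point: the blind forecast that the transition state would be late does not hold: the transition state is central. On the bond to the carbonyl carbon: the blind forecast of 1.85 Å for O9-C5 at the transition state was 0.29 Å too long. On the bond from the methyl carbon to the carbonyl oxygen: the forecast of 2.05 Å for C6-O2 was 0.03 Å too short, which counts as a hit. A second calculation, at the more reliable ωB97M-V/def2-TZVP//B3LYP-D3(BJ)/def2-SVP and with each molecule at its lowest located minimum, gives this step a forward barrier of 81.4 kcal/mol.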